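`CC(=O)[CH:2]=[N+:6]=[N-:1].CS(=O)(=O)[C:3](C)=[CH2:5]`

The ring to watch has five atoms, C2, N6, N1, C5 and C3, and every bond change of this step lies in it. At the transition state the acetyl carbonyl group is arranged s-cis to the reacting C2-N6 double bond.

Three of the ring atoms come from the diazo ketone `CC(=O)[CH:2]=[N+:6]=[N-:1]`, a chain that runs from C2 through N6 to N1 at its end. C2 carries one hydrogen and an acetyl group, whose carbonyl carbon is bonded directly to C2. N6 is drawn with a positive charge and N1 with a negative charge.

The other two ring atoms come from the alkene `CS(=O)(=O)[C:3](C)=[CH2:5]`. Its C3 carries a methyl group and a methylsulfonyl group, the latter bonded through sulfur. Its C5 is a methylene end with two hydrogens.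

Now to what happens at these atoms. C2-C3 forms, joining the carbon end of the diazo unit to the substituted alkene carbon, and N1-C5 forms, joining the end nitrogen to the methylene end. In the same step, C2-N6 drops to a single bond and C3-C5 drops to a single bond. Nothing leaves: all the atoms of both molecules stay in the one product.

That product is `CC(=O)[C@H:2]1[N:6]=[N:1][CH2:5][C@:3]1(C)S(C)(=O)=O`, a five-membered ring that reads C2, N6, N1, C5, C3 and back to C2. N6 and N1 are neighbours in the ring, joined by a double bond and drawn with formal charges gone. C2 keeps its hydrogen and its acetyl group and sits between N6 and C3. C3 keeps its methyl and methylsulfonyl groups and is bonded to C2 and C5 as well. C5 stays a methylene, now between N1 and C3. The acetyl and methylsulfonyl groups thus stand on neighbouring ring carbons, and both C2 and C3 are drawn as stereocentres.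

A card of this reaction's class is counted over 55 reactions that we have computed ourselves, each with a path that joins its two ends; each is, as drawn, a 1,3-dipolar cycloaddition of a diazo compound to an alkene; all of them are computed here along the path that bonds the substituted carbon of the alkene to the carbon end of the dipole, pair a diazo compound with a 1,1-disubstituted alkene, and vary in the group on the diazo carbon and in the second group on the carbon that bears a methyl group. The level is ωB97M-V/def2-TZVP//B3LYP-D3(BJ)/def2-SVP in the gas phase, the energies are electronic, and a barrier counts from the separated molecules. The card's median barrier is 18.8 kcal/mol, and eight of ten of its barriers lie between 13.5 kcal/mol and 24.3 kcal/mol. How far such an estimate carries, the members show: left out in turn and given the median of the others, they are missed by 3.3 kcal/mol on the mean; for 47% of them the estimate lies within two kcal/mol. For this reaction the estimate, the median of the other members, is 19.0 kcal/mol. Computed for this reaction itself, the barrier is 14.1 kcal/mol. Among the card's barriers this one lies inside the span that holds eight of ten. At 4.9 kcal/mol too high, the estimate's miss is larger than the card's mean error of 3.3 kcal/mol. At the saddle point, for C2-C3 the card's middle eight tenths run from 2.23 Å to 2.31 Å, the card's estimate is 2.27 Å, the calculated length 2.24 Å; for N1-C5 the card's middle eight tenths run from 2.04 Å to 2.27 Å, the card's estimate is 2.13 Å, the calculated length 2.04 Å. As judged by how far its bonds have changed, the saddle point is central.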